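Start with what the forecaster had on the desk, and what it lacked. It had the two drawn molecules, the product, the bonds that change, the method and the medium. It had no energy, no length, no bond order from any calculation. You are in the same position for the next few minutes, so look at the drawings with me.

The whole reaction is `C[C:1]#[N+:8][O-:7].CO/[CH:6]=[CH:9]/[N+](=O)[O-]>>CO[C@H:6]1[O:7][N:8]=[C:1](C)[C@@H:9]1[N+](=O)[O-]`. Who is who? Here partner A is `C[C:1]#[N+:8][O-:7]`, which bears C1, O7 and N8, and partner B is `CO/[CH:6]=[CH:9]/[N+](=O)[O-]`, which bears C6 and C9. In partner A the methyl group sits on C1, then comes N8 with a formal positive charge, then O7 with a formal negative charge. In partner B a methoxy group stands on C6 and a nitro group on C9. The product is `CO[C@H:6]1[O:7][N:8]=[C:1](C)[C@@H:9]1[N+](=O)[O-]`, a ring of five atoms as drawn. What has to happen to get there? C1-C9 forms and O7-C6 forms. The triple bond drawn between C1 and N8 is a double bond in the product, and C9-C6 drops to a single bond.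

Now the reasoning from the structures alone. The forecaster reasoned that the nitro group would make the alkene more reactive toward partner A, and it reasoned that the methoxy group would take back part of that help. It thought that the small methyl-bearing partner would meet no great obstacle on approach. From there the forecaster expected a barrier that would be on the low side, yet not as low as an alkene with the nitro group alone should give.

What about the look of the saddle point? The forecaster expected a great release of electronic energy on ring closure, and it concluded that the transition state should therefore come early, with both new bonds still long. It also expected the two bonds to be unequal. The forecaster thought that the carbon-carbon bond would be the further developed of the two, and it expected the carbon-oxygen contact to be noticeably the longer one.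

So much for the view from the drawings. Now turn to the optimised saddle point, and take the geometry before anything else. There the reacting atoms form a ring of five atoms, and the structure shows a single imaginary frequency of 451i cm-1. How long is the carbon-carbon contact? The calculation finds a C1-C9 distance of 2.19 Å at the transition state. On this length, the forecast of 2.20 Å for C1-C9 is 0.01 Å longer than the calculated value and counts as a hit. And the contact from oxygen to carbon? In the same structure you find an O7-C6 distance of 2.24 Å. The forecast of 2.50 Å for O7-C6 is 0.26 Å longer than the calculated value.

Lengths are one measure; the electrons are another. A word on definitions before you read any of it: the charges are IAO charges and the bond orders are of Wiberg's kind, in the IAO basis, at B3LYP-D3(BJ)/def2-SVP. By that measure the saddle point has a bond order of 0.29 for C1-C9 at the transition state and a bond order of 0.24 for O7-C6. How far is that on the way to the product? For the one bond, C1-C9 has made 30% of its change in bond order; for the other, O7-C6 has made 25% of its change in bond order. The mean says the rest: the two forming bonds have made 28% of their change in bond order on average. As to where on the path the saddle point lies, the blind forecast that the transition state would be early holds: the transition state is early.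

That leaves the energies, and you need the convention to read them: what follows is electronic energy at ωB97M-V/def2-TZVP on geometries from B3LYP-D3(BJ)/def2-SVP in the gas phase wherever nothing else is named, with each barrier counted from the separated molecules. What does ring closure give back? Computed for the whole step is a -47.9 kcal/mol reaction energy in electronic energy between the separate, relaxed molecules of the two sides at ωB97M-V/def2-TZVP//B3LYP-D3(BJ)/def2-SVP in the gas phase. And how high is the climb? At the geometry level you get a barrier of 6.1 kcal/mol in electronic energy above the separated molecules at B3LYP-D3(BJ)/def2-SVP in the gas phase. The value to carry away from the class is a barrier of 10.5 kcal/mol in electronic energy above the separated molecules at ωB97M-V/def2-TZVP//B3LYP-D3(BJ)/def2-SVP in the gas phase. For the height of the climb, the blind forecast of 11.0 kcal/mol for the barrier in electronic energy above the separated molecules at ωB97M-V/def2-TZVP//B3LYP-D3(BJ)/def2-SVP in the gas phase lies 0.5 kcal/mol over the calculated value and counts as a hit.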